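`[CH2:8]=[N+:2]=[N-:9].C/[CH:6]=[CH:1]/[N+](=O)[O-]`

Two bonds have to be made here: C8-C6 forms between the methylene carbon of `[CH2:8]=[N+:2]=[N-:9]` and the methyl-bearing alkene carbon of `C/[CH:6]=[CH:1]/[N+](=O)[O-]`, and N9-C1 forms between the terminal nitrogen and the carbon that carries the nitro group. No bond is broken outright. In the drawn structures C8-N2 drops to a single bond and C6-C1 drops to a single bond as well. With labels the step reads `[CH2:8]=[N+:2]=[N-:9].C/[CH:6]=[CH:1]/[N+](=O)[O-]>>C[C@@H:6]1[CH2:8][N:2]=[N:9][C@H:1]1[N+](=O)[O-]`. The product `C[C@@H:6]1[CH2:8][N:2]=[N:9][C@H:1]1[N+](=O)[O-]` is a five-membered ring in which C8, N2 and N9 come from one molecule and C6 and C1 from the other; methyl and nitro groups sit on neighbouring ring carbons.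

At the saddle point the reacting atoms form a ring of five atoms. The saddle point and the minima on both sides were optimised at B3LYP-D3(BJ)/def2-SVP; every other level named below is a single point on those geometries.

As a synthetic chemist I want to know what a quoted barrier is worth. How high is the barrier at the level of the geometries? What do the other levels give for it? How does the reaction energy come out at each?

A word on conventions comes before any energy: what follows is electronic energy at B3LYP-D3(BJ)/def2-SVP in the gas phase wherever nothing else is named, with each barrier counted from the separated molecules.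

For the barriers, on the geometries optimised at B3LYP-D3(BJ)/def2-SVP, the saddle point's and those of the minima on both sides, the barrier in electronic energy above the separated molecules in the gas phase comes to 7.1 kcal/mol at B3LYP-D3(BJ)/def2-SVP, 8.3 kcal/mol at M06-2X/6-311+G(d,p), 7.3 kcal/mol at M06-2X/6-31G(d), 6.2 kcal/mol at PBE0-D3(BJ)/def2-SVP, 10.5 kcal/mol at ωB97M-V/def2-TZVP and 10.0 kcal/mol at ωB97X-D/6-311+G(d,p).

Now the reaction energies, level by level. The geometry's own level yields a reaction energy of -29.8 kcal/mol in electronic energy between the separate, relaxed molecules of the two sides at B3LYP-D3(BJ)/def2-SVP in the gas phase. Next stands a reaction energy of -37.7 kcal/mol in electronic energy between the separate, relaxed molecules of the two sides at PBE0-D3(BJ)/def2-SVP//B3LYP-D3(BJ)/def2-SVP in the gas phase. With the two basis sets of the next pair, the ring closure shows a reaction energy of -39.3 kcal/mol in electronic energy between the separate, relaxed molecules of the two sides at M06-2X/6-31G(d)//B3LYP-D3(BJ)/def2-SVP in the gas phase and a reaction energy of -35.3 kcal/mol in electronic energy between the separate, relaxed molecules of the two sides at M06-2X/6-311+G(d,p)//B3LYP-D3(BJ)/def2-SVP in the gas phase. Then comes a reaction energy of -35.4 kcal/mol in electronic energy between the separate, relaxed molecules of the two sides at ωB97X-D/6-311+G(d,p)//B3LYP-D3(BJ)/def2-SVP in the gas phase. The remaining value is a reaction energy of -35.7 kcal/mol in electronic energy between the separate, relaxed molecules of the two sides at ωB97M-V/def2-TZVP//B3LYP-D3(BJ)/def2-SVP in the gas phase.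

That leaves the shifts of the barrier, taken in the same order. Set against B3LYP-D3(BJ)/def2-SVP, PBE0-D3(BJ)/def2-SVP//B3LYP-D3(BJ)/def2-SVP moves the barrier, counted from the separated molecules, by 1.0 kcal/mol, which counts as about the same, both in electronic energy in the gas phase. Set against B3LYP-D3(BJ)/def2-SVP, M06-2X/6-31G(d)//B3LYP-D3(BJ)/def2-SVP moves the barrier, counted from the separated molecules, by 0.2 kcal/mol, which counts as about the same, both in electronic energy in the gas phase. Set against B3LYP-D3(BJ)/def2-SVP, M06-2X/6-311+G(d,p)//B3LYP-D3(BJ)/def2-SVP raises the barrier, counted from the separated molecules, by 1.2 kcal/mol, both in electronic energy in the gas phase. Set against B3LYP-D3(BJ)/def2-SVP, ωB97X-D/6-311+G(d,p)//B3LYP-D3(BJ)/def2-SVP raises the barrier, counted from the separated molecules, by 2.8 kcal/mol, both in electronic energy in the gas phase. Set against B3LYP-D3(BJ)/def2-SVP, ωB97M-V/def2-TZVP//B3LYP-D3(BJ)/def2-SVP raises the barrier, counted from the separated molecules, by 3.4 kcal/mol, both in electronic energy in the gas phase.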